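`CN(C)/[CH:5]=[CH:7]/[CH:8]=[CH2:4].C=C[CH:9]=[O:6]`

Let us draw the ring of six atoms in which everything changes: C4, C8, C7, C5, O6 and C9. Four of them come from the aminodiene `[CH2:4]=[CH:8]/[CH:7]=[CH:5]/N(C)C`, where C5 carries the dimethylamino group and C4 is the free methylene end. The other two, C9 and O6, are the carbonyl group of `C=CC=O`; its vinyl group stays outside the ring and is still there in the product `C=C[C@@H]1CC=C[C@@H](N(C)C)O1`. With labels the step is `CN(C)/[CH:5]=[CH:7]/[CH:8]=[CH2:4].C=C[CH:9]=[O:6]>>C=C[C@@H:9]1[CH2:4][CH:8]=[CH:7][C@@H:5](N(C)C)[O:6]1`.

Reading the drawn structures, C4-C9 forms and C5-O6 forms. C8-C7 rises to a double bond. C4-C8 drops to a single bond, and so do C7-C5 and C9-O6. The saddle point we have located is the exo one.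

Now somebody asks us for the barrier. Which number do we hand over? How high is the saddle point in bare electronic energy, and what does each further kind of energy do to that figure? We fix a convention before any value goes on the board: the level is ωB97M-V/def2-TZVP//B3LYP-D3(BJ)/def2-SVP in the gas phase and the energies are given in electronic energy, unless something else is named; a barrier is counted from the separated molecules.

On that footing the calculation gives a barrier of 16.4 kcal/mol in electronic energy above the separated molecules at ωB97M-V/def2-TZVP//B3LYP-D3(BJ)/def2-SVP in the gas phase. We walk on from there, one kind of energy at a time. For the vibrational ground state, going from electronic energy to electronic energy with zero-point energy at B3LYP-D3(BJ)/def2-SVP in the gas phase raises the barrier, counted from the separated molecules, by 2.0 kcal/mol. That leaves us with a barrier of 18.4 kcal/mol in electronic energy with zero-point energy above the separated molecules at ωB97M-V/def2-TZVP//B3LYP-D3(BJ)/def2-SVP in the gas phase. The thermal terms come next, and we write down a barrier of 17.5 kcal/mol in enthalpy above the separated molecules at ωB97M-V/def2-TZVP//B3LYP-D3(BJ)/def2-SVP in the gas phase.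

Then comes the step to free energy, and here going from electronic energy to free energy (harmonic, 1 atm) at B3LYP-D3(BJ)/def2-SVP in the gas phase raises the barrier, counted from the separated molecules, by 14.6 kcal/mol. The entry on the board is now a barrier of 31.0 kcal/mol in free energy (harmonic, 1 atm) above the separated molecules at ωB97M-V/def2-TZVP//B3LYP-D3(BJ)/def2-SVP in the gas phase.

What about the softest vibrations of the saddle point? There is a correction for them, and it touches the entropy alone: the entropy of every vibration is blended between the value of a harmonic oscillator and the value of a free rotor, leaning toward the rotor as the vibration gets softer, while the other thermal and vibrational terms remain purely harmonic. With the low modes handled after Grimme we obtain a barrier of 31.7 kcal/mol in free energy (low modes after Grimme, 1 atm) above the separated molecules at ωB97M-V/def2-TZVP//B3LYP-D3(BJ)/def2-SVP in the gas phase.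

The standard state remains. Keeping the Grimme treatment, the computed value is a barrier of 29.8 kcal/mol in free energy (low modes after Grimme, 1 M) above the separated molecules at ωB97M-V/def2-TZVP//B3LYP-D3(BJ)/def2-SVP in the gas phase. Back with the purely harmonic treatment, the same saddle point has a barrier of 29.1 kcal/mol in free energy (harmonic, 1 M) above the separated molecules at ωB97M-V/def2-TZVP//B3LYP-D3(BJ)/def2-SVP in the gas phase.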